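Question: for the reaction `[H]/[N:1]=[CH:3]/C.C[CH:9]1O[CH:7]1[OH:5]>>C[CH:3]([NH2:1])[CH:9](C)O[CH:7]=[O:5]`, follow the changing bonds along the computed path, locate the transition state and give the barrier.

Start with the structures as drawn. The imine `[H]/[N:1]=[CH:3]/C` has N1 doubly bonded to C3; N1 carries one hydrogen, and C3 carries one hydrogen and a methyl group. The other partner, `C[CH:9]1O[CH:7]1[OH:5]`, is a three-membered ring made of C9, C7 and an oxygen atom. C9 bears a methyl group and a hydrogen. C7 bears a hydrogen and the hydroxyl group, whose oxygen is O5 and whose hydrogen is H5. In the product `C[CH:3]([NH2:1])[CH:9](C)O[CH:7]=[O:5]` the three-membered ring is gone. C9 is still joined to the former ring oxygen, which is still joined to C7, and C7 now belongs to a formate ester group with O5 as the carbonyl oxygen. N1 has become an amino group on C3.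

Comparing the two sides gives the list of changes. C9-C3 forms and H5-N1 forms. C7-C9 breaks and O5-H5 breaks. C7-O5 rises to a double bond, and C3-N1 drops to a single bond. The reacting atoms N1, C3, C9, C7, O5 and H5 form a ring of six atoms at the transition state.

Three questions are open. Where on the path does the transition state lie? Does the transfer of H5 go along with the changes at carbon, or is there an order? How high is the barrier?

Two conventions are needed for what comes next. For the bonds, the charges are IAO charges and the bond orders are of Wiberg's kind, in the IAO basis. For the energies, energies are given in electronic energy at B3LYP-D3(BJ)/def2-SVP in the gas phase, unless something else is named, and a barrier is counted from the complex of the two partners.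

Now walk the path from the reactant end. The thing to look at is the place of H5 between O5 and N1, set beside the state of the ring bond C7-C9 and the gap between C9 and C3. As to the position of the saddle point, the transition state lies at 26% of the stretch of the path in which the bonds change. At that very point, 26% into the stretch of the path in which the bonds change, the electronic energy at B3LYP-D3(BJ)/def2-SVP in the gas phase stands at 39.7 kcal/mol above the complex of the two partners; C9-C3 is 2.52 Å long (bond order 0.21), H5-N1 is 1.08 Å long (0.73), C7-C9 is 1.70 Å long (0.61), O5-H5 is 1.62 Å long (0.16).

On the sequence of the proton transfer and the carbon-carbon bond formation, the calculation finds that along the path H5-N1 changes before C9-C3. For the two bonds that break, along the path O5-H5 changes before C7-C9. For the two bonds to H5 themselves, along the path O5-H5 and H5-N1 change together.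

Beyond the saddle point H5 deserves only a glance, and the atoms to watch are the carbons: C9 between its old neighbour C7 and its new neighbour C3. Further on, 74% into the stretch of the path in which the bonds change, the electronic energy at B3LYP-D3(BJ)/def2-SVP in the gas phase stands at 19.7 kcal/mol above the complex of the two partners; C9-C3 is 2.08 Å long (bond order 0.70), H5-N1 is 1.01 Å long (0.88), C7-C9 is 2.08 Å long (0.10), O5-H5 is 2.05 Å long (0.03).

That leaves the height of the climb. The path's own top corresponds to a barrier of 39.7 kcal/mol in electronic energy above the complex of the two partners at B3LYP-D3(BJ)/def2-SVP in the gas phase. A single-point energy on the same geometries yields a barrier of 44.5 kcal/mol in electronic energy above the complex of the two partners at ωB97M-V/def2-TZVP//B3LYP-D3(BJ)/def2-SVP in the gas phase.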